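Note to self, groups at the reacting atoms, read straight off the drawing: `CS[C:5]1=[CH:8][C@H:4]2[CH:10]=[CH:2][C@:11]1(C)[O:3][C:1]2=O>>CS[c:5]1[c:11](C)[cH:2][cH:10][cH:4][cH:8]1.O=[C:1]=[O:3]`. As drawn, from left to right, this step is a retro-Diels-Alder loss of carbon dioxide from the bicyclic adduct of a 2-pyrone and an alkyne. C11 is a bridgehead with no hydrogen: it carries a methyl group, and its ring bonds go to O3, C2 and C5. C5, its neighbour, carries the methylthio group and is double-bonded to C8, which bears one hydrogen. The other bridgehead, C4, bears one hydrogen and is joined to C1, C8 and C10. Three bridges link C4 and C11: the lactone bridge of C1 and O3, with the carbonyl on C1; the alkene bridge of C8 and C5; and the alkene bridge of C10 and C2. Two bonds break, C4-C1 and C11-O3, and the lactone bridge leaves as carbon dioxide, where O3-C1 rises to a double bond. The six carbons C4, C8, C5, C11, C2 and C10 make up the new benzene ring: C4-C10, C4-C8, C2-C11 and C11-C5 gain double-bond character, and C10-C2 and C8-C5 become ring bonds of it. The methylthio group on C5 and the methyl group on C11 end up as neighbours on that ring. Gas phase, electronic energies, barriers from the reactant at its lowest located minimum; the geometries come from B3LYP-D3(BJ)/def2-SVP. This step's barrier reads 19.4 kcal/mol at M06-2X/def2-TZVP and 19.0 kcal/mol at ωB97M-V/def2-TZVP, a move by -0.4 kcal/mol. That move has a median of -0.4 kcal/mol in its class (357 steps computed alike) and runs from -0.7 kcal/mol to -0.1 kcal/mol in eight of ten: this step lies inside that span. What to allow for on a next step of this class computed alike: 0.3 kcal/mol around the barrier at M06-2X/def2-TZVP with the class's median added, as in eight of ten or more of these steps. Left as it stands, this step's 19.4 kcal/mol at M06-2X/def2-TZVP lies 0.4 kcal/mol from its barrier at ωB97M-V/def2-TZVP; once the median is added the distance is 0.0 kcal/mol (the sum: 19.0 kcal/mol): within the allowance. The 357 steps counted include this step.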